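Start with what hangs on the reacting carbons. In the diene `CS(=O)(=O)[C:1]([CH:5]=[CH2:9])=[CH2:7]`, the methylsulfonyl group sits on C1, an inner carbon, and is attached through its sulfur. C5, the other inner carbon, carries one hydrogen and no group. The two ends of the diene are plain methylene ends: C7 is attached to C1 and C9 to C5. In the alkene `N#C/[CH:8]=[CH:4]/Cl`, C8 carries the cyano group and C4 the chlorine. Each of these carbons also has one hydrogen, and the cyano group and chlorine are drawn trans across the double bond. So both reacting carbons of the alkene bear a group, while C1 is the one substituted carbon in the diene's four-carbon chain.

Now the bonds. In this step, C9-C4 forms and C7-C8 forms, joining the two molecules at both alkene carbons. C5-C1 rises to a double bond. C9-C5 drops to a single bond. C1-C7 drops to a single bond. C4-C8 drops to a single bond. Note for later: the reacting atoms make a ring of six atoms at the transition state, and this is the endo path.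

The product `CS(=O)(=O)[C:1]1=[CH:5][CH2:9][C@H:4](Cl)[C@@H:8](C#N)[CH2:7]1` is a cyclohexene. Going round the six-membered ring, the order is C1, C5, C9, C4, C8, C7, then back to C1. The methylsulfonyl group stays on C1, now a ring alkene carbon, and C5 is the other alkene carbon, still with its hydrogen. C9 and C7 are ring methylenes. The chlorine stays on C4, next to C9, directly across the ring from C1. The cyano group stays on C8, next to C7, and C7 is the one carbon between C8 and C1. C4 and C8 are neighbouring stereocentres, each with one hydrogen and each drawn with a defined configuration.

49 reactions that we have computed ourselves make up a card of this reaction's class: each, as drawn, a Diels-Alder reaction, each with a path that joins its two ends; all of them are computed here along the path that puts the dienophile's carbonyl, cyano or nitro group endo (under the diene, towards its two inner carbons) and places the carbon that bears it 1,3 to the diene's substituted carbon on the new ring, and pair a 2-substituted open-chain diene with an (E)-1,2-disubstituted alkene. A barrier counts from the separated molecules; all energies are electronic, at ωB97M-V/def2-TZVP//B3LYP-D3(BJ)/def2-SVP in the gas phase. From 15.5 kcal/mol to 25.4 kcal/mol run the middle eight tenths of the card's barriers; the median of all is 19.3 kcal/mol. As an estimate for a member left out, the median of the others has a mean absolute error of 3.1 kcal/mol; for 37% of the members it lies within two kcal/mol. This reaction's own estimate, made without it, is 19.3 kcal/mol. Calculated, the barrier is 19.3 kcal/mol. Against the card's middle eight tenths this barrier lies inside the span. The estimate came out exactly right, to the tenth; the card's mean error is 3.1 kcal/mol. At the saddle point, C9-C4: between 2.07 Å and 2.22 Å in eight of ten of the card's reactions, 2.15 Å by the card's estimate, 2.23 Å in the calculation; C7-C8: between 2.24 Å and 2.47 Å in eight of ten of the card's reactions, 2.33 Å by the card's estimate, 2.30 Å in the calculation. As judged by how far its bonds have changed, the saddle point is early.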